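What could the forecaster see, and what was hidden? It had the two drawn structures, the list of bonds that change, and the question put to it. It had no energy, no length and no bond order from any calculation.

What do the structures show? The reactant `[CH3:4][C@@H:5]1[C:8](=[O:2])[NH:7][C@@H:1]1C` is a ring of four atoms, C1, N7, C8 and C5, with the oxygen O2 on C8 and a methyl group, C4, on C5. With labels the step reads `C[C@H:1]1[NH:7][C:8](=[O:2])[C@H:5]1[CH3:4]>>C[CH-:1][NH:7][C:8]([OH:2])=[CH:5][CH2+:4]`. In it C1-C5 breaks, which opens the ring. C4-H4 breaks as well, and O2-H4 forms, so the hydrogen passes from the methyl carbon to the oxygen. The product `[CH2+:4][CH:5]=[C:8]([OH:2])[NH:7][CH-:1]C` is an open chain, drawn with a positive charge on C4 and a negative charge on C1. The reacting atoms make up a ring of seven atoms at the transition state.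

How high would the barrier be? The forecaster reasoned that an open chain with separated charges should be very costly without any medium around it. It thought that opening the small ring would give some energy back, but that this could not pay for the rest. The rest, in the forecaster's view, was a strong carbon-carbon bond to cleave, a hydrogen to pull from a plain methyl group, and a primary cation to create near a carbanion. The forecaster judged that the nitrogen next to C1 would hurt the carbanion. It expected some relief from spreading the cation over the new double bond. It therefore expected a very costly climb.

Where would the saddle point lie? The forecaster argued that a product so high in energy should pull the saddle point toward itself, so it guessed a late transition state.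

How would the two breaking bonds look there? The forecaster expected C1-C5 to be essentially gone at the saddle point and strongly stretched. It expected the light hydrogen to move only once the electrons had begun to rearrange, so that C4-H4 would be stretched only in part, with H4 shared between carbon and oxygen.

What geometry does the calculation give? The ring bond starts from a C1-C5 distance of 1.57 Å at the reactant end of the path, and the methyl bond from a C4-H4 distance of 1.10 Å. The saddle point shows lengths of 1.02 Å for O2-H4 and 2.17 Å for C4-H4 and 1.96 Å for C1-C5 at the transition state. The new bond ends at an O2-H4 distance of 0.97 Å at the product end of the path.

How far has each bond come? For what comes next, charges are IAO charges and bond orders are Wiberg bond orders in the IAO basis, at B3LYP-D3(BJ)/def2-SVP. According to the calculation, C4-H4 has made 88% of its change in bond order at the transition state, and O2-H4 has made 82% of its change in bond order. For the ring bond, C1-C5 has made 44% of its change in bond order. Set side by side, the bond order of C1-C5 at the transition state, 0.55, is larger than that of C4-H4, 0.12. Over all of them, on average the three forming and breaking bonds stand at 71% of their change in bond order at the transition state.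

In which sequence do the bonds move? The calculation finds that the path has a single stage. Within it, along the path C4-H4 and O2-H4 change together, and along the path C4-H4 changes before C1-C5.

Where does the charge sit during the transfer? The calculation puts a charge of -0.38 e on C4 at the reactant end of the path and a charge of -0.60 e on C4 at the transition state. On the moving hydrogen it gives a charge of 0.15 e on H4 at the reactant end of the path and a charge of 0.36 e on H4 at the transition state.

What does the climb cost? On the convention: barriers are counted from the minimum at the reactant end of the path; unless something else is named they are given in electronic energy, in the gas phase, at ωB97M-V/def2-TZVP//B3LYP-D3(BJ)/def2-SVP. By the calculation, the same saddle point gives a barrier in electronic energy above the minimum at the reactant end of the path in the gas phase of 85.8 kcal/mol at B3LYP-D3(BJ)/def2-SVP, 85.5 kcal/mol at M06-2X/def2-TZVP and 87.1 kcal/mol at ωB97M-V/def2-TZVP. The step as a whole comes with a reaction energy of 61.8 kcal/mol in electronic energy between the minima at the two ends of the path at ωB97M-V/def2-TZVP//B3LYP-D3(BJ)/def2-SVP in the gas phase.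

What became of the guesses? On the energy, the blind forecast of 88.0 kcal/mol for the barrier in electronic energy above the minimum at the reactant end of the path at ωB97M-V/def2-TZVP//B3LYP-D3(BJ)/def2-SVP in the gas phase came out 0.9 kcal/mol too high, which counts as a hit. On the place of the saddle point, the blind forecast that the transition state would be late holds: the saddle point is late. On the bond to hydrogen, the blind forecast of 1.35 Å for C4-H4 at the transition state came out 0.82 Å too short. On the ring bond, the forecast of 2.25 Å for C1-C5 came out 0.29 Å too long.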